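In `C=CC[N+:6](=[CH2:8])[O-:2]` three groups sit on N6: an allyl group, the methylene carbon C8 and the oxygen O2. N6 carries a formal positive charge and O2 a formal negative one, and C8 is joined to N6 by a double bond. In `C1CC([CH:9]=[CH2:4])C1` a cyclobutyl ring sits on C9, the inner carbon of the vinyl group, while C4, the outer carbon, bears hydrogens alone. C9 and C4 are joined by a double bond.

The reaction as drawn is `C=CC[N+:6](=[CH2:8])[O-:2].C1CC([CH:9]=[CH2:4])C1>>C=CC[N:6]1[CH2:8][CH2:4][C@@H:9](C2CCC2)[O:2]1`. The step drawn here, read from left to right, is a 1,3-dipolar cycloaddition of a nitrone to an alkene.

Reading the two sides against each other, C8-C4 is a new bond and O2-C9 is a new bond, so two bonds form. C8-N6 drops to a single bond, and C4-C9 drops to a single bond. The formal charges of the left side are gone on the right. The drawn product `C=CC[N:6]1[CH2:8][CH2:4][C@@H:9](C2CCC2)[O:2]1` contains a ring of five atoms. N6 keeps its allyl group there, and C9 keeps its cyclobutyl ring.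

Now to the calculation. Unless something else is named, an energy here is an electronic energy at B3LYP-D3(BJ)/def2-SVP in the gas phase and a barrier is counted from the complex of the two partners. Bond orders are Wiberg bond orders in the IAO basis and charges are IAO charges. The path followed here runs through the exo transition state, with the cyclobutyl group as the reference group on the alkene. Along the path the bonds change in one stage.

How far apart do C8 and C4 stand, and O2 and C9, at a point on the way to the top? 23% into the stretch of the path in which the bonds change, the electronic energy at B3LYP-D3(BJ)/def2-SVP in the gas phase stands at 7.7 kcal/mol above the complex of the two partners; C8-C4 is 2.55 Å long (bond order 0.11), O2-C9 is 2.43 Å long (0.10).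

Where does the transition state lie? The transition state is reached at 49% of the stretch of the path in which the bonds change.

How high does it stand? The calculation finds a barrier of 12.5 kcal/mol at B3LYP-D3(BJ)/def2-SVP in the gas phase, in electronic energy, above the complex of the two partners. A further calculation gives a barrier of 15.3 kcal/mol at ωB97M-V/def2-TZVP//B3LYP-D3(BJ)/def2-SVP in the gas phase, in electronic energy, above the complex of the two partners.

Is the transition state early or late? At the transition state the two forming bonds stand, on average, at 36% of their change in bond order; under 40% counts as early and over 60% as late, so it is early; the per cent of the stretch measures something else, the place on the way.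

What do the pairs C8 with C4 and O2 with C9 look like right at the top of the path? 50% into the stretch of the path in which the bonds change, the electronic energy at B3LYP-D3(BJ)/def2-SVP in the gas phase stands at 12.4 kcal/mol above the complex of the two partners; C8-C4 is 2.15 Å long (bond order 0.42), O2-C9 is 2.19 Å long (0.32).

The point at 50% of that stretch is not the path's end: its energy stands 38.6 kcal/mol above the minimum at the product end of the path. The step as a whole has a reaction energy of -26.2 kcal/mol at B3LYP-D3(BJ)/def2-SVP in the gas phase, in electronic energy, between the minima at the two ends of the path.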